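`C[C:8]1=[CH:9][CH:4]=[CH:7]C1.O=C/[CH:1]=[CH:5]/Cl`

Two carbon-carbon bonds have to be made in this step, and none has to be broken outright. C8-C1 forms, and C7-C5 forms. Along the way C8-C9 drops to a single bond, C4-C7 drops to a single bond, C1-C5 drops to a single bond, and C9-C4 rises to a double bond. The whole change is written as `C[C:8]1=[CH:9][CH:4]=[CH:7]C1.O=C/[CH:1]=[CH:5]/Cl>>C[C@:8]12C[C@H:7]([CH:4]=[CH:9]1)[C@@H:5](Cl)[C@@H:1]2C=O`.

The partners are read off the drawings. The diene `C[C:8]1=[CH:9][CH:4]=[CH:7]C1` is a five-membered carbocycle; C8 bears the methyl group, and C7 is the other end of the conjugated unit. The second molecule, `O=C/[CH:1]=[CH:5]/Cl`, carries the aldehyde group on C1 and the chlorine atom on C5. In the product `C[C@@:8]12[CH:9]=[CH:4][C@@H:7](C1)[C@@H:5](Cl)[C@@H:1]2C=O`, C8 is therefore a carbon with four carbon neighbours, next to the carbon that holds the aldehyde group. At the saddle point the reacting atoms form a ring of six atoms, and the arrangement located is endo, with the diene unit s-cis.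

The saddle point and the minima on both sides were optimised at B3LYP-D3(BJ)/def2-SVP; each further level enters as a single point on those structures. How high is the barrier at the level of the optimisation? What do the other three levels give for it? By how much does each differ from the starting value, and in which direction? What this case can show is limited to these four levels and this one saddle point.

On conventions, what follows is electronic energy at B3LYP-D3(BJ)/def2-SVP in the gas phase wherever nothing else is named, with each barrier counted from the separated molecules. For the climb to the saddle point, the optimisation level itself yields a barrier in electronic energy above the separated molecules at B3LYP-D3(BJ)/def2-SVP in the gas phase that comes to 5.5 kcal/mol. The single point with the related level has a barrier in electronic energy above the separated molecules at B3LYP/6-31G(d)//B3LYP-D3(BJ)/def2-SVP in the gas phase that comes to 16.2 kcal/mol. Next comes a barrier in electronic energy above the separated molecules at ωB97M-V/def2-TZVP//B3LYP-D3(BJ)/def2-SVP in the gas phase that comes to 12.0 kcal/mol. The last of the set provides a barrier in electronic energy above the separated molecules at ωB97X-D/6-311+G(d,p)//B3LYP-D3(BJ)/def2-SVP in the gas phase that comes to 11.3 kcal/mol.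

The reaction energies are taken in the same order. The product lies at a reaction energy of -26.8 kcal/mol in electronic energy between the separate, relaxed molecules of the two sides at B3LYP-D3(BJ)/def2-SVP in the gas phase. The second entry is a reaction energy of -16.8 kcal/mol in electronic energy between the separate, relaxed molecules of the two sides at B3LYP/6-31G(d)//B3LYP-D3(BJ)/def2-SVP in the gas phase. The third is a reaction energy of -30.3 kcal/mol in electronic energy between the separate, relaxed molecules of the two sides at ωB97M-V/def2-TZVP//B3LYP-D3(BJ)/def2-SVP in the gas phase. The fourth is a reaction energy of -30.4 kcal/mol in electronic energy between the separate, relaxed molecules of the two sides at ωB97X-D/6-311+G(d,p)//B3LYP-D3(BJ)/def2-SVP in the gas phase.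

There remain the shifts against the level of the geometries. In electronic energy in the gas phase, the change from B3LYP-D3(BJ)/def2-SVP to B3LYP/6-31G(d)//B3LYP-D3(BJ)/def2-SVP raises the barrier, counted from the separated molecules, by 10.7 kcal/mol. In electronic energy in the gas phase, the change from B3LYP-D3(BJ)/def2-SVP to ωB97M-V/def2-TZVP//B3LYP-D3(BJ)/def2-SVP raises the barrier, counted from the separated molecules, by 6.5 kcal/mol. In electronic energy in the gas phase, the change from B3LYP-D3(BJ)/def2-SVP to ωB97X-D/6-311+G(d,p)//B3LYP-D3(BJ)/def2-SVP raises the barrier, counted from the separated molecules, by 5.8 kcal/mol.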